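`N#Cc1ccc([C:4]2=[C:7](Cl)[CH2:6][C:5](=[O:9])[CH2:3]2)cc1`

Look at the ring as drawn. It has five atoms. C4 carries the cyanophenyl group and C7 carries the chlorine, and a ring double bond joins these two carbons. On either side of that pair stand the methylene carbons C3 and C6, and each is bonded to the carbonyl carbon C5, which holds O9. Here is the step: `N#Cc1ccc([C:4]2=[C:7](Cl)[CH2:6][C:5](=[O:9])[CH2:3]2)cc1>>N#Cc1ccc([C:4]([C:7](Cl)=[CH2:6])=[CH2:3])cc1.[C-:5]#[O+:9]`. The step drawn here, read from left to right, is a cheletropic loss of carbon monoxide from a cyclic ketone to a diene.

What has to change? C6-C5 and C3-C5 break, so C5 leaves with O9 as carbon monoxide. C6-C7 and C4-C3 rise to double bonds, C5-O9 rises to a triple bond, and C7-C4 drops to a single bond.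

What would you expect from the structures alone? The forecaster reasoned that the ring should pay for losing two carbon-carbon single bonds with the strong triple bond of carbon monoxide. The forecaster expected the parent ring to cost energy overall. It expected the cyanophenyl group to conjugate with the new diene and to trim both the barrier and the reaction energy.

So how high is the barrier? Before any number, fix the convention: the level is ωB97M-V/def2-TZVP//B3LYP-D3(BJ)/def2-SVP in the gas phase and the energies are given in electronic energy, unless something else is named; a barrier is counted from the reactant at its lowest located minimum. The calculation finds a 57.7 kcal/mol barrier in electronic energy above the reactant at its lowest located minimum at ωB97M-V/def2-TZVP//B3LYP-D3(BJ)/def2-SVP in the gas phase. The blind forecast of 45.0 kcal/mol for the barrier in electronic energy above the reactant at its lowest located minimum at ωB97M-V/def2-TZVP//B3LYP-D3(BJ)/def2-SVP in the gas phase lies 12.7 kcal/mol under the calculated value.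

Does that figure depend on the kind of energy? With zero-point energy included, you read a 55.0 kcal/mol barrier in electronic energy with zero-point energy above the reactant at its lowest located minimum at ωB97M-V/def2-TZVP//B3LYP-D3(BJ)/def2-SVP in the gas phase. Enthalpy comes next, with a 55.3 kcal/mol barrier in enthalpy above the reactant at its lowest located minimum at ωB97M-V/def2-TZVP//B3LYP-D3(BJ)/def2-SVP in the gas phase. For the harmonic free energy, you have a 54.7 kcal/mol barrier in free energy (harmonic, 1 atm) above the reactant at its lowest located minimum at ωB97M-V/def2-TZVP//B3LYP-D3(BJ)/def2-SVP in the gas phase. With the low modes treated after Grimme, the figure is a 54.7 kcal/mol barrier in free energy (low modes after Grimme, 1 atm) above the reactant at its lowest located minimum at ωB97M-V/def2-TZVP//B3LYP-D3(BJ)/def2-SVP in the gas phase.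

Now the reference state. The standard state of a dissolved species' free energy is the reference concentration at which that free energy is quoted. For the harmonic treatment at that reference, you read a 54.7 kcal/mol barrier in free energy (harmonic, 1 M) above the reactant at its lowest located minimum at ωB97M-V/def2-TZVP//B3LYP-D3(BJ)/def2-SVP in the gas phase. With the low modes after Grimme at the same reference, you arrive at a 54.7 kcal/mol barrier in free energy (low modes after Grimme, 1 M) above the reactant at its lowest located minimum at ωB97M-V/def2-TZVP//B3LYP-D3(BJ)/def2-SVP in the gas phase.

What about the method? On the geometries optimised at B3LYP-D3(BJ)/def2-SVP, the saddle point's and those of the minima on both sides, the barrier in electronic energy above the reactant at its lowest located minimum in the gas phase comes to 56.9 kcal/mol at B3LYP-D3(BJ)/def2-SVP, 54.8 kcal/mol at B3LYP-D3(BJ)/6-31G(d), 60.3 kcal/mol at PBE0-D3(BJ)/def2-TZVP and 57.7 kcal/mol at ωB97M-V/def2-TZVP. With the functional unchanged, set against B3LYP-D3(BJ)/def2-SVP, B3LYP-D3(BJ)/6-31G(d)//B3LYP-D3(BJ)/def2-SVP lowers the barrier, counted from the reactant at its lowest located minimum, by 2.1 kcal/mol, both in electronic energy in the gas phase. With another functional and basis set, set against B3LYP-D3(BJ)/def2-SVP, PBE0-D3(BJ)/def2-TZVP//B3LYP-D3(BJ)/def2-SVP raises the barrier, counted from the reactant at its lowest located minimum, by 3.4 kcal/mol, both in electronic energy in the gas phase.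

Where does the step lead? The path ends on a reaction energy in electronic energy between the minima at the two ends of the path at ωB97M-V/def2-TZVP//B3LYP-D3(BJ)/def2-SVP in the gas phase that comes to 24.1 kcal/mol. The geometry's own method gives a reaction energy in electronic energy between the minima at the two ends of the path at B3LYP-D3(BJ)/def2-SVP in the gas phase that comes to 30.0 kcal/mol. The separated products show a reaction energy in electronic energy between the separate, relaxed molecules of the two sides at ωB97M-V/def2-TZVP//B3LYP-D3(BJ)/def2-SVP in the gas phase that comes to 25.5 kcal/mol. The blind forecast of 14.0 kcal/mol for the reaction energy in electronic energy between the separate, relaxed molecules of the two sides at ωB97M-V/def2-TZVP//B3LYP-D3(BJ)/def2-SVP in the gas phase lies 11.5 kcal/mol under the calculated value.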